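Let us begin with what the forecaster had on the board: `c1n[c:7](c2c(ncn2Cc2ccccc2)n1)[CH:5]=[CH2:1].C[CH:8]C>>c1cccc(Cn2cnc3c2[c:7]([CH:5][CH2:1][CH:8](C)C)ncn3)c1`. The forecaster thought of a carbon radical adding to the terminal carbon of a vinyl group. In kind, the step is an addition of a carbon radical to the unsubstituted end of a vinyl arene. As drawn, C8 is the radical carbon of the isopropyl radical, C1 is the methylene end of the vinyl group on the substrate, and C5 joins that group to ring carbon C7. C1-C8 forms and C1-C5 becomes a single bond; the drawn product carries its radical at C5.

The forecaster reasoned that the spin would move onto C5 and spread into the electron-poor pyrimidine ring of the purine. The forecaster argued that a new sigma bond replacing a pi bond would make the transition state early, with the forming bond long. The isopropyl radical should be nucleophilic, since its two methyl groups would donate electron density to the radical centre. The forecaster reasoned that the vinyl group should behave like an acceptor-substituted alkene, similar to a vinylpyrimidine. Polar charge transfer from radical to alkene should then help the transition state, and stabilisation of the developing radical at C5 should help as well. Both effects should lower the barrier compared with a simple alkene. The forecaster pictured the radical bound to the large ring surface in the gas phase, with part of that binding lost at the tighter transition state. That loss should raise the barrier above a small intrinsic value. The forecaster inferred the length of C1-C8 from additions of alkyl radicals to activated alkenes, with the early character in mind.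

Now to the calculation: the scale is gas-phase electronic energy, from the complex of both partners. The neural network potential OrbMol v2 produced both energies and geometries.

This step has a barrier of 5.8 kcal/mol. The blind forecast of 6.5 kcal/mol for the barrier lies 0.7 kcal/mol over the calculated value. The whole step carries a -30.5 kcal/mol reaction energy from start to end of the path. The barrier is counted from a single arrangement and conformer of the partners, and a lower one may exist.

We turn to the geometry and set the three pictures side by side. The old vinyl double bond gives C1-C5 measuring 1.33 Å at the reactant end, a C1-C5 distance of 1.35 Å at the saddle point and a C1-C5 distance of 1.49 Å at the end of the path. The bond from that vinyl carbon to the ring gives C5-C7 at 1.47 Å at the reactant end, a C5-C7 distance of 1.46 Å at the transition state and a C5-C7 distance of 1.41 Å at the product end. The new bond itself shows a C1-C8 distance of 1.55 Å at the path's product end and a C1-C8 distance of 2.37 Å at the transition state. The forecast of 2.33 Å for C1-C8 is 0.04 Å shorter than the calculated value. The potential imitates ωB97M-V in def2-TZVPD.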